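Bonds to deal with in `FC(F)(F)[C:9](=[NH:5])[O:4][CH2:8]/[CH:2]=[CH:1]\c1ccccc1Cl>>FC(F)(F)[C:9]([NH:5][C@@H:1](c1ccccc1Cl)[CH:2]=[CH2:8])=[O:4]`: N5-C1 has to be made, O4-C8 has to be broken. The step drawn here, read from left to right, is a [3,3]-sigmatropic rearrangement of an allylic imidate to an amide (the Overman type). The reactant is an open chain. C9 is the imidate carbon: it carries the trifluoromethyl group, a double bond to N5 and a single bond to O4. N5 has one hydrogen on it. O4 is bonded to C8, a methylene carbon, C8 is bonded to C2, and C2 is joined to C1 by a double bond. C1 has one hydrogen and a benzene ring, and that ring has a chlorine on the carbon next to its point of attachment. The double bond is drawn cis: C8 and the chlorinated ring stand on the same side of it. The product is a trifluoroacetamide on the imidate side: C9-O4 rises to a double bond and N5-C9 drops to a single bond. On the allyl side, C8-C2 rises to a double bond, with C8 as a terminal methylene carbon, and C2-C1 drops to a single bond. C1 then bears four different partners: hydrogen, the chlorinated ring, C2 and N5. It is a stereocentre, drawn with one defined configuration. The reacting atoms at the saddle point form a ring of six atoms, a chair. No structure was relaxed in a solvent model: each such model acts on the gas-phase geometries as they are; barriers are told in electronic energy, at B3LYP-D3(BJ)/def2-SVP; each barrier stands above the reactant at its lowest located minimum. In the gas phase this step's barrier is 32.8 kcal/mol; in a conductor-like polarizable continuum model of acetonitrile it is 29.9 kcal/mol: the change of medium shifts the barrier by -2.9 kcal/mol. Across the 395 steps counted in this class, the median of the shifts is -1.9 kcal/mol, and -3.3 kcal/mol to -0.4 kcal/mol is the span of eight in ten; this step, itself counted, lies within that span. Where a further step of this class comes in, the barrier in the gas phase less 1.9 kcal/mol serves as the estimate of the one in the conductor-like model of acetonitrile, the margin being 1.5 kcal/mol, the span's greatest distance from the median; what the margin covers is the shift's spread among the counted steps, not a model's error; with 1.5 kcal/mol of margin on 1.9 kcal/mol, eight cases of ten share the sign of the shift, while its size runs from -3.3 kcal/mol to -0.4 kcal/mol. On the present step 32.8 kcal/mol less 1.9 kcal/mol comes out at 30.9 kcal/mol; the barrier computed in the conductor-like model of acetonitrile is 29.9 kcal/mol, and that leaves 1.0 kcal/mol, inside the margin; without the 1.9 kcal/mol of the rule the gap is 2.9 kcal/mol.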